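`[CH2:4]=[N+:7]=[N-:2].C[C:8](CO)=[CH2:6]>>C[C@:8]1(CO)[N:2]=[N:7][CH2:4][CH2:6]1`

`[CH2:4]=[N+:7]=[N-:2].C[C:8]([N+](=O)[O-])=[CH2:6]>>C[C@@:8]1([N+](=O)[O-])[N:2]=[N:7][CH2:4][CH2:6]1`

As drawn, from left to right, either reaction is a 1,3-dipolar cycloaddition of a diazo compound to an alkene.

The single change between the two structures stands on C8 of the alkene: the hydroxymethyl member bears a hydroxymethyl group there, and the nitro member bears a nitro group. In both members the diazo partner is diazomethane, with its carbon C4 joined to the central nitrogen N7 and N7 joined to the terminal nitrogen N2. The alkene has a methylene end, C6, double-bonded to C8, which also carries a methyl group. Two bonds form in each reaction: C4-C6 joins the diazo carbon to the methylene end, and N2-C8 joins the terminal nitrogen to the substituted alkene carbon. C4-N7 drops to a single bond, and C6-C8 drops to a single bond. The changed group therefore sits directly on an atom that gains a bond. Each product is a five-membered ring of C8, N2, N7, C4 and C6, with N2 double-bonded to N7 and with C8 holding the methyl group and the changed group.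

No lower barrier is named where the two lie within 1.0 kcal/mol; electronic energy and the level B3LYP-D3(BJ)/def2-SVP apply to every barrier here; either member's barrier starts from the separated molecules; the energies in both media rest on the geometries optimised in the gas phase.

The barriers in the gas phase are 13.0 kcal/mol for the hydroxymethyl member and 5.6 kcal/mol for the nitro member; the nitro member's is the lower by 7.4 kcal/mol.

The hydroxymethyl member's barrier stands at 14.2 kcal/mol and the nitro member's at 3.5 kcal/mol in a conductor-like polarizable continuum model of acetonitrile; between the two lies a gap of 10.7 kcal/mol, the nitro member being the lower.

From the gas phase to the conductor-like model of acetonitrile the hydroxymethyl member's barrier moves by +1.2 kcal/mol and the nitro member's by -2.1 kcal/mol: the gap (the nitro member's barrier less the hydroxymethyl member's) goes from -7.4 kcal/mol to -10.7 kcal/mol and so moves by 3.3 kcal/mol.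

With 122 pairs of 141 reactions of this class counted, a single barrier moves by a median of 0.8 kcal/mol, the gap of a pair by a median of 0.5 kcal/mol, signs left aside; eight of ten gaps stay within 1.1 kcal/mol; counted over the 101 pairs whose gap is called in the gas phase: the same order in the conductor-like model of acetonitrile in 96, the other order in none, too close to call in 5; this pair is among those counted.

For a further pair of this class, the gap in the conductor-like model of acetonitrile is estimated as the gap in the gas phase, plus or minus 1.1 kcal/mol in eight cases of ten; a barrier by itself moves by 0.8 kcal/mol in the median, more than a gap (0.5 kcal/mol) but less than twice as far; how true the continuum model is lies outside these numbers.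

Worked on this pair: a move of 3.3 kcal/mol, beyond the allowance of 1.1 kcal/mol; the pair's order holds: the nitro member has the lower barrier in the gas phase and in the conductor-like model of acetonitrile.

How often such an estimate holds was counted on some computed cases of the class; for further cases it may hold less often.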